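The ring of reacting atoms at the saddle point of `C=[C:2]([OH:1])/[C:8](C)=[C:5](/N)O>>C=[C:2]=[C:8](C)[C:5](N)(O)[OH:1]` has four members: O1, C2, C8 and C5. A carbon-oxygen bond forms, a carbon-oxygen bond breaks, a carbon-carbon single bond becomes a double bond and a carbon-carbon double bond becomes a single bond: this pattern the step shares with the other members of its class, steps that start from one molecule, all from two public data sets, all recomputed at one level. The class takes in which changing bonds share an atom and leaves out all else in a structure; in size the members go up to 10 non-hydrogen atoms.

What is the reactant? It is a chain of four carbon atoms with two double bonds: a methylene end double-bonded to C2, C2 singly bonded to C8, and C8 double-bonded to C5. C2 bears the hydroxyl group of O1. C8 bears a methyl group. C5 bears an amino group and a second hydroxyl group. Two carbon atoms, C2 and C8, lie between O1 and C5 in the drawing.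

Which bonds change, and between which atoms? Both carbon-oxygen changes take place at O1: C2-O1 breaks and C5-O1 forms. Along the carbon chain, C5-C8 drops to a single bond and C2-C8 rises to a double bond.

What is new in the product? It is an allene: C2 now stands between two double bonds, one to the methylene carbon and one to C8. C5 now has four single bonds, to C8, to the amino nitrogen, to O1 and to the oxygen of the second hydroxyl group.

In this class one molecule passes through the saddle point; its barriers here are measured from the minimum at the reactant end of the path, at B3LYP-D3(BJ)/def2-SVP, gas phase, on that level's own geometries and harmonic frequencies. To the electronic barrier is added the change in zero-point energy, the energy that a molecule's vibrations keep even at absolute zero. For this step the calculation gives 70.2 kcal/mol in electronic energy and 67.3 kcal/mol with zero-point energy: its correction is -2.9 kcal/mol. Among 284 steps of this class the correction runs from -3.2 kcal/mol to -1.6 kcal/mol in four cases of five, with -2.5 kcal/mol as its median; the step told here lies inside that range. A margin of 0.9 kcal/mol around the electronic barrier less 2.5 kcal/mol took in at least four in five of these steps: keep it for a further step. Checked on this step itself: 67.7 kcal/mol from the rule, 67.3 kcal/mol from the calculation, a distance of 0.4 kcal/mol, inside the margin.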